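Which bonds change when the azide group of this pyridine closes onto the ring, and what barrier does the calculation give for the step? The reactant `CC(C)Cc1cc[n:6][c:9]([N:2]=[N+:5]=[N-:1])c1` carries an azide group on C9, and C9 stands directly next to the ring nitrogen N6; the product is `CC(C)Cc1cc[n:6]2[c:9](c1)[n:2][n:5][n:1]2`. The step drawn here, read from left to right, is an azide-tetrazole ring closure. The pyridine ring of the reactant is six-membered. Its nitrogen N6 bears no substituent, and an isobutyl group stands on the ring carbon separated from C9 by one ring carbon. The azide chain runs from C9 through N2 and N5 to its end atom N1. As drawn, N5 bears a positive formal charge and N1 a negative one. The one bond that forms is N6-N1, between the ring nitrogen and the end of the chain. It closes a new five-membered ring of N6, C9, N2, N5 and N1, which shares the atoms N6 and C9 with the six-membered ring. N6 now bears N1 as its third ring neighbour, C9-N2 gains double-bond character, and the product is drawn with no formal charges. Gas phase, electronic energies, barriers from the reactant at its lowest located minimum; the geometries come from B3LYP-D3(BJ)/def2-SVP. Between M06-2X/def2-TZVP and ωB97M-V/def2-TZVP this step's barrier moves by -3.5 kcal/mol: from 23.3 kcal/mol to 19.8 kcal/mol. The class's own record, 430 steps computed alike: a median move of -3.4 kcal/mol, eight of ten from -3.6 kcal/mol to -2.9 kcal/mol: this step lies inside that span. What carries over to a next step computed alike is the barrier at M06-2X/def2-TZVP plus the class's median, with an allowance of 0.5 kcal/mol, as an estimate of the barrier at ωB97M-V/def2-TZVP: in eight of ten cases or more a counted step stayed within the allowance. Before anything is added, this step's two barriers stand 3.5 kcal/mol apart; the sum with the median, 19.9 kcal/mol, is 0.1 kcal/mol off, within the allowance. This step belongs to the 430 steps counted.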